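How high is the barrier when this ketene closes its ring, and how far does that number shift from one setting to another?

Let us start with the drawing: `C[C:2](/[CH:3]=[C:9](/c1cccc(Cl)c1)[CH:6]=[CH2:1])=[C:4]=O>>C[C:2]1=[CH:3][C:9](c2cccc(Cl)c2)=[CH:6][CH2:1][C:4]1=O`. Look at the left side. C4 is the ketene carbon: it carries the oxygen and is drawn double to C2. C2 bears the methyl group and is joined to C3, which carries one hydrogen. C3 is drawn double to C9, and C9 bears the chlorophenyl group. C9 is also joined to C6, which carries one hydrogen, and C6 is drawn double to C1, the methylene end of the vinyl group.

Now walk along the chain from C1 to C4. C6-C1 is drawn double, C9-C6 single, C3-C9 double, C2-C3 single and C4-C2 double. That makes three double bonds alternating with two single bonds, with the methylene at one end and the ketene carbon at the other.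

Next, look across the arrow. On the right C1 and C4 are bonded, so C4-C1 forms, and it is the one new bond of the step. The other changes are changes of bond order along the chain: C4-C2, C3-C9 and C6-C1 each drop to a single bond, while C2-C3 and C9-C6 each rise to a double bond. Nothing breaks. The product is a ring ketone: a six-membered carbon ring with two double bonds, and the methylene stands next to the carbonyl carbon. What remains to ask is how high the pass is between the open chain and this ring.

Each number in a solvent rests on single points at the gas-phase geometries, in electronic energy at B3LYP-D3(BJ)/def2-SVP, and is set against the gas phase; the barrier is counted from the minimum at the reactant end of the path; up to 0.5 kcal/mol counts as about the same. The calculation finds a barrier of 6.3 kcal/mol in the gas phase for this closure. The conductor-like model lowers the barrier by 0.4 kcal/mol in acetonitrile and lowers it by 0.2 kcal/mol in toluene: both count as about the same as in the gas phase. C2 keeps its methyl group on both sides of the arrow. SMD lowers the barrier by 0.6 kcal/mol in acetonitrile and lowers it by 0.4 kcal/mol in toluene: the second counts as about the same as in the gas phase. C9 keeps its chlorophenyl group on both sides of the arrow. For each solvent the two continuum models, the conductor-like one and SMD, give barriers within 0.5 kcal/mol of each other. Charges are IAO charges. The labelled atoms are the six carbons of the chain, C1, C6, C9, C3, C2 and C4, and at them C4-C1 forms, C4-C2, C3-C9 and C6-C1 each drop to a single bond, and C2-C3 and C9-C6 each rise to a double bond. The labelled atoms bear about as much charge, whatever its sign, at the transition state as at the reactant end of the path. Of every 100 steps computed alike whose labelled atoms bear about as much charge, signs aside, at the transition state, acetonitrile in the conductor-like model lowers the barrier in 46, leaves it about the same in 36 and raises it in 18: this step is one of the 36 with about the same barrier; in SMD acetonitrile lowers this step's barrier.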